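`COC(=O)[C:9]1=[C:10](N(C)C(C)=O)[N:8](C)[C:4](=[O:5])[C:3]1=[O:6]`

The reactant has a five-membered ring with carbonyl groups on two adjacent ring carbons. C3 bears O6 and C4 bears O5, and C4 is bonded to N8, which also carries a methyl group. The other ring neighbour of N8 is C10, which bears a nitrogen with a methyl and an acetyl group. C10 is double-bonded to C9, which bears the methyl ester group and is joined to C3. As drawn, the reaction is `COC(=O)[C:9]1=[C:10](N(C)C(C)=O)[N:8](C)[C:4](=[O:5])[C:3]1=[O:6]>>COC(=O)[C:9](/[C:10](N(C)C(C)=O)=[N:8]/C)=[C:3]=[O:6].[C-:4]#[O+:5]`. The step drawn here, read from left to right, is a loss of carbon monoxide from a pyrrole-2,3-dione to an imidoylketene. Two bonds break, N8-C4 and C4-C3, and C4 leaves with O5 as carbon monoxide, in which C4-O5 rises to a triple bond. In the other product, N8-C10 rises to a double bond, C9-C10 drops to a single bond and C3-C9 rises to a double bond, with C3 as the central carbon of the ketene.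

From the structures one would expect C4-C3 to break first, since it joins two carbonyl carbons with no conjugation between them. The forecaster judged N8-C4 to be the stronger bond, able to resist until the lone pair on N8 could go into the double bond to C10. The path should then run in two stages, with C4-C3 broken in the first and N8-C4 lengthening only in the second. The transition state should be central, with C4-C3 largely broken and N8-C4 still intact. The forecaster reasoned that a ketene among the products should make the step cost electronic energy, and that this cost should push the barrier up.

For the energies that follow, the level is B3LYP-D3(BJ)/def2-SVP in the gas phase and the energies are given in electronic energy, unless something else is named; a barrier is counted from the minimum at the reactant end of the path. By bond order is meant the Wiberg bond order in the IAO basis. Along the path, the bonds to look at are the two ring bonds of C4: at 24% of the stretch of the path in which the bonds change the electronic energy at B3LYP-D3(BJ)/def2-SVP in the gas phase is 30.9 kcal/mol above the minimum at the reactant end of the path, with N8-C4 at 1.70 Å (bond order 0.72), C4-C3 at 1.87 Å (0.65). The top of the climb comes out as a barrier of 44.1 kcal/mol in electronic energy above the minimum at the reactant end of the path at B3LYP-D3(BJ)/def2-SVP in the gas phase. Beside it stands a barrier of 41.4 kcal/mol in electronic energy above the minimum at the reactant end of the path at ωB97M-V/def2-TZVP//B3LYP-D3(BJ)/def2-SVP in the gas phase. The blind forecast of 38.0 kcal/mol for the barrier in electronic energy above the minimum at the reactant end of the path at B3LYP-D3(BJ)/def2-SVP in the gas phase came out 6.1 kcal/mol too low.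

Where does the transition state lie? The transition state lies at 53% of the stretch of the path in which the bonds change. The blind forecast that the transition state would be central does not hold: judged by how far the bond changes have come, the transition state is late. Do N8-C4 and C4-C3 change together or one after the other? The forecast that C4-C3 would change before N8-C4 along the path stays open: the calculation does not settle it. The forecast that the path would run in two stages does not hold: along the path the bonds change in one stage.

C4 is the atom to look at once more: at 53% of the stretch of the path in which the bonds change the electronic energy at B3LYP-D3(BJ)/def2-SVP in the gas phase is 44.1 kcal/mol above the minimum at the reactant end of the path, with N8-C4 at 2.11 Å (bond order 0.29), C4-C3 at 2.21 Å (0.27). The forecast that N8-C4 would still be intact at the transition state does not hold. At 53% of that stretch the path is not yet at its end: the energy there lies 11.8 kcal/mol above the minimum at the product end of the path. Overall the calculation finds a 32.3 kcal/mol reaction energy in electronic energy between the minima at the two ends of the path at B3LYP-D3(BJ)/def2-SVP in the gas phase. This step's reaction energy is better taken from ωB97M-V/def2-TZVP, which on the same geometries gives +23.7 kcal/mol.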